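Start with what the drawing of `C[N:2]([NH:5]N)[CH2:8][CH:3]=O` shows. N2 carries a methyl group, the methylene carbon C8 and the nitrogen N5. N5 bears one hydrogen and a terminal amino group. C8 is bonded to C3, the carbon of an aldehyde group. The products are `C[N:2]=[CH2:8]` and `N[NH:5][CH:3]=O`, so the chain is cut into two molecules.

Which bonds have to change for that? N5 ends up on the aldehyde carbon: N5-C3 forms. The methylene carbon leaves the aldehyde carbon: C8-C3 breaks. The two nitrogens part: N2-N5 breaks. What remains between the methylene carbon and N2 is drawn as a double bond in the product: C8-N2 rises to a double bond. The four atoms named, N2, N5, C3 and C8, are the reacting atoms, and at the saddle point they form a ring of four atoms.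

A sceptic now has to ask several things. How high is the barrier of this step? On which geometries do the numbers rest? And how does the number depend on the level named beside it? Before any energy can be read, the convention must be known: the level is B3LYP-D3(BJ)/def2-SVP in the gas phase and the energies are given in electronic energy, unless something else is named; a barrier is counted from the minimum at the reactant end of the path. The saddle point and the minima on both sides were optimised at that level, and every other level is a single point on those structures.

What does the geometry's own level say of the climb? The answer is a barrier in electronic energy above the minimum at the reactant end of the path at B3LYP-D3(BJ)/def2-SVP in the gas phase that comes to 50.1 kcal/mol. What comes out when the dispersion term is left away? Then the calculation gives a barrier in electronic energy above the minimum at the reactant end of the path at B3LYP/def2-SVP//B3LYP-D3(BJ)/def2-SVP in the gas phase that comes to 51.0 kcal/mol. What of the two levels with the other basis set? One of them yields a barrier in electronic energy above the minimum at the reactant end of the path at M06-2X/def2-TZVP//B3LYP-D3(BJ)/def2-SVP in the gas phase that comes to 56.6 kcal/mol. For the other, the same structures lead to a barrier in electronic energy above the minimum at the reactant end of the path at ωB97M-V/def2-TZVP//B3LYP-D3(BJ)/def2-SVP in the gas phase that comes to 55.6 kcal/mol.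

Where does the step end in energy? The geometry's own level finds a -28.6 kcal/mol reaction energy in electronic energy between the minima at the two ends of the path at B3LYP-D3(BJ)/def2-SVP in the gas phase. Next in the same order stands a -30.4 kcal/mol reaction energy in electronic energy between the minima at the two ends of the path at B3LYP/def2-SVP//B3LYP-D3(BJ)/def2-SVP in the gas phase. Then comes a -25.2 kcal/mol reaction energy in electronic energy between the minima at the two ends of the path at M06-2X/def2-TZVP//B3LYP-D3(BJ)/def2-SVP in the gas phase. The remaining level has a -25.4 kcal/mol reaction energy in electronic energy between the minima at the two ends of the path at ωB97M-V/def2-TZVP//B3LYP-D3(BJ)/def2-SVP in the gas phase.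

How does each barrier stand against that of the geometry's own level? In the same order of levels, going from B3LYP-D3(BJ)/def2-SVP to B3LYP/def2-SVP//B3LYP-D3(BJ)/def2-SVP, in electronic energy in the gas phase, moves the barrier, counted from the minimum at the reactant end of the path, by 0.9 kcal/mol, which counts as about the same. For the next level, going from B3LYP-D3(BJ)/def2-SVP to M06-2X/def2-TZVP//B3LYP-D3(BJ)/def2-SVP, in electronic energy in the gas phase, raises the barrier, counted from the minimum at the reactant end of the path, by 6.5 kcal/mol. And for the remaining one, going from B3LYP-D3(BJ)/def2-SVP to ωB97M-V/def2-TZVP//B3LYP-D3(BJ)/def2-SVP, in electronic energy in the gas phase, raises the barrier, counted from the minimum at the reactant end of the path, by 5.5 kcal/mol.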